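I start with what is drawn. The first molecule is `c1ccc([CH:9]=[N+:2]=[N-:4])cc1`. Its diazo carbon C9 bears a phenyl ring and one hydrogen. C9 is bonded to N2, and N2 is bonded to the terminal nitrogen N4. N4 bears no group at all. That gives a chain of three atoms with two different ends, C9 and N4.

The second molecule is `CC[C:1]#[CH:6]`. Its triple bond joins C1 and C6. C1 carries an ethyl group and C6 carries one hydrogen. These two ends differ as well.

Each end of the chain must bond to one alkyne carbon. I count two ways of pairing them, and no third.

The first way is `c1ccc([CH:9]=[N+:2]=[N-:4])cc1.CC[C:1]#[CH:6]>>CC[C:1]1=[CH:6][N:4]=[N:2][C@H:9]1c1ccccc1`. Here C9-C1 forms and N4-C6 forms. The phenyl-bearing C9 ends up bonded to the ethyl-bearing C1. This path goes by the name substituted carbon at carbon. Its product `CC[C:1]1=[CH:6][N:4]=[N:2][C@H:9]1c1ccccc1` has a ring of five atoms, with C1 next to C9 and C6 next to N4.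

The second way is `c1ccc([CH:9]=[N+:2]=[N-:4])cc1.CC[C:1]#[CH:6]>>CC[C:1]1=[CH:6][C@H:9](c2ccccc2)[N:2]=[N:4]1`. Here C9-C6 forms and N4-C1 forms. This path goes by the name substituted carbon at nitrogen. Its product `CC[C:1]1=[CH:6][C@H:9](c2ccccc2)[N:2]=[N:4]1` also has a ring of five atoms, now with C6 next to C9 and C1 next to N4. In each product C9-N2 drops to a single bond and C1-C6 drops to a double bond.

Which pairing gets the lower barrier? The forecaster reasoned that C9 would be the nucleophilic end of the chain. It mistakenly thought that the phenyl group would concentrate the filled orbital on C9, whereas a conjugated phenyl spreads that orbital into its ring. The forecaster reasoned that N4 would be the accepting end. It judged that the ethyl group would be a weak donor on C1, and it reasoned that C6 would be the accessible electrophilic position, which probably mistakes the polarity, since such a donor tends to make C6 the more nucleophilic end. The forecaster's matching should join C9 to C6 and N4 to C1. The forecaster argued that the ethyl and phenyl groups would get in each other's way if C9 approached C1. The forecaster expected that the substituted carbon at nitrogen path would have the lower barrier.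

Unless the sentence names something else, read every energy as electronic energy at ωB97M-V/def2-TZVP on geometries from B3LYP-D3(BJ)/def2-SVP in the gas phase and every barrier as measured from the separated molecules. On the two barriers: the blind forecast that the substituted carbon at nitrogen path would have the lower barrier does not hold: the barrier in electronic energy above the separated molecules at ωB97M-V/def2-TZVP//B3LYP-D3(BJ)/def2-SVP in the gas phase on the substituted carbon at carbon path, 17.1 kcal/mol, and that on the substituted carbon at nitrogen path, 16.9 kcal/mol, are about the same.

Next I follow each path to its transition state. By bond order is meant the Wiberg bond order in the IAO basis, at B3LYP-D3(BJ)/def2-SVP. In both transition states the reacting atoms form a ring of five atoms.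

I take the substituted carbon at carbon path and its two new bonds. C9-C1 stands at 29% of its change in bond order at the transition state of the substituted carbon at carbon path. N4-C6 stands at 26% of its change in bond order. At the transition state of the substituted carbon at carbon path, C9-C1 and N4-C6 are about equally far along. I put one number on that: this transition state has a synchronicity of 0.95 at the transition state of the substituted carbon at carbon path.

Now the substituted carbon at nitrogen path, with its new bonds C9-C6 and N4-C1. C9-C6 stands at 30% of its change in bond order at the transition state of the substituted carbon at nitrogen path. N4-C1 stands at 24% of its change in bond order. This transition state has a synchronicity of 0.88 at the transition state of the substituted carbon at nitrogen path.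

Back to the two barriers, and I commit to the gap. The barrier in electronic energy above the separated molecules at ωB97M-V/def2-TZVP//B3LYP-D3(BJ)/def2-SVP in the gas phase of the substituted carbon at nitrogen path and that of the substituted carbon at carbon path lie 0.2 kcal/mol apart, which counts as about the same. The substituted carbon at nitrogen path and the substituted carbon at carbon path lie too close to name a winner.

What sets the two transition states apart? I take one question at a time. How far along the path do they stand? The transition state is early in both paths, and the mean share of their change in bond order that the two forming bonds have made at the transition state of the substituted carbon at carbon path, 28%, and that at the transition state of the substituted carbon at nitrogen path, 27%, are about the same.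

How evenly do the two new bonds share the work? The synchronicity at the transition state of the substituted carbon at nitrogen path, 0.88, is smaller than that at the transition state of the substituted carbon at carbon path, 0.95.

What about the whole step, from the separate molecules to each ring? The reaction energy in electronic energy between the separate, relaxed molecules of the two sides at ωB97M-V/def2-TZVP//B3LYP-D3(BJ)/def2-SVP in the gas phase on the substituted carbon at carbon path, -53.0 kcal/mol, and that on the substituted carbon at nitrogen path, -53.4 kcal/mol, are about the same.

One last look at the barriers: the barrier in electronic energy above the separated molecules at B3LYP-D3(BJ)/def2-SVP in the gas phase on the substituted carbon at carbon path, 13.6 kcal/mol, and that on the substituted carbon at nitrogen path, 13.5 kcal/mol, are about the same.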